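What stands at the reacting atoms of `C[C:5](=[CH2:1])[CH-:6][N+:3](c1cccc(Cl)c1)=[CH2:8]>>C[C:5]1=[CH:6][N:3](c2cccc(Cl)c2)[CH2:8][CH2:1]1`? The step drawn here, read from left to right, is a 1,5-electrocyclisation of a C-vinyl azomethine ylide.

Which groups do the two ends of the chain carry? C1 and C8 are both methylene ends, with two hydrogens each and no further substituent. C1 is double-bonded to C5, which bears a methyl group. C8 is double-bonded to N3, which bears a phenyl ring with a chlorine meta to N3. C6, a carbon with one hydrogen, links C5 to N3.

Where do the formal charges stand? In the reactant, N3 carries the positive formal charge and C6 the negative one. The product is drawn with no formal charge.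

Which bonds change? C8-C1 forms. C6-C5 rises to a double bond. N3-C8 drops to a single bond, and C5-C1 drops to a single bond.

What is the product? It is a five-membered ring made up of one nitrogen, N3, and four carbons, C1, C5, C6 and C8.

Nothing was optimised in a solvent model: the gas-phase geometries are kept, and the energy in such a model is computed on them as they are; a barrier is counted from the reactant at its lowest located minimum; all barriers rest on electronic energies from B3LYP-D3(BJ)/def2-SVP. For this step a barrier of 7.9 kcal/mol in a conductor-like polarizable continuum model of acetonitrile stands beside one of 7.3 kcal/mol in the SMD (solvation model based on density) continuum model of acetonitrile: a change of -0.6 kcal/mol. With 169 steps of this class counted, the barrier shifts by a median of -0.5 kcal/mol, in eight of ten steps by -0.6 kcal/mol to -0.3 kcal/mol; this step is one of the counted; it lies at the lower edge of that span. Should a further step of the class come up, take 0.5 kcal/mol off the value in the conductor-like model of acetonitrile, and the result estimates that step's barrier in the SMD model of acetonitrile; the margin that goes with the estimate is 0.2 kcal/mol, the span's greatest distance from the median; such a margin leaves each model's own error aside. This step's barrier by the rule is 7.9 kcal/mol less 0.5 kcal/mol, which is 7.4 kcal/mol; the barrier computed in the SMD model of acetonitrile is 7.3 kcal/mol, and that leaves 0.1 kcal/mol, inside the margin; with nothing taken off the gap would be 0.6 kcal/mol.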